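`COC(=O)O[C@H:5]1[CH:8]=[CH:2][CH:9]=[CH:1]1`

Two bonds to one hydrogen carry this step: H5-C5 breaks and H5-C1 forms. C5 and C1 are neighbours in the five-membered carbon ring of `COC(=O)O[C@H:5]1[CH:8]=[CH:2][CH:9]=[CH:1]1`, and C5 is the ring atom that bears the oxygen of the methyl carbonate group. H5 therefore passes from one ring carbon to the adjacent one, and the product is `COC(=O)O[C:5]1=[CH:8][CH:2]=[CH:9][CH2:1]1`.

What becomes of the two double bonds of the ring? In the reactant they are drawn between C8 and C2 and between C9 and C1. C1 takes up H5 and has four single bonds in the product, while C5 is left with three partners. C9-C1 drops to a single bond and C8-C2 drops to a single bond; C5-C8 rises to a double bond and C2-C9 rises to a double bond. The carbonate oxygen, attached to a saturated carbon in the reactant, stands on a doubly bonded carbon in the product.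

How high is the saddle point for this hydrogen shift, and on which side of the reactant does the product lie? A convention is needed here: what follows is electronic energy at B3LYP-D3(BJ)/def2-SVP in the gas phase wherever nothing else is named, with each barrier counted from the reactant at its lowest located minimum. The saddle point and the minima on both sides were optimised at that level. For the climb, the optimised structures yield a barrier of 25.8 kcal/mol in electronic energy above the reactant at its lowest located minimum at B3LYP-D3(BJ)/def2-SVP in the gas phase. For the whole step the calculation finds a reaction energy of -5.6 kcal/mol in electronic energy between the separate, relaxed molecules of the two sides at B3LYP-D3(BJ)/def2-SVP in the gas phase.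

What does the dispersion term contribute to this number? With the term taken out and the basis set kept, single points on those geometries yield a barrier of 25.5 kcal/mol in electronic energy above the reactant at its lowest located minimum at B3LYP/def2-SVP//B3LYP-D3(BJ)/def2-SVP in the gas phase. Put as a difference, at B3LYP-D3(BJ)/def2-SVP, in electronic energy, the D3(BJ) dispersion term moves the barrier, counted from the reactant at its lowest located minimum, by 0.4 kcal/mol, which counts as about the same.

What comes of changing the basis set? On the same geometries, the next set of single points returns a barrier of 28.9 kcal/mol in electronic energy above the reactant at its lowest located minimum at B3LYP/6-31G(d)//B3LYP-D3(BJ)/def2-SVP in the gas phase. Held beside the geometry's own level, set against B3LYP-D3(BJ)/def2-SVP, B3LYP/6-31G(d)//B3LYP-D3(BJ)/def2-SVP raises the barrier, counted from the reactant at its lowest located minimum, by 3.0 kcal/mol, both in electronic energy in the gas phase. With the dispersion term back in place, the result is a barrier of 29.3 kcal/mol in electronic energy above the reactant at its lowest located minimum at B3LYP-D3(BJ)/6-31G(d)//B3LYP-D3(BJ)/def2-SVP in the gas phase, and set against B3LYP-D3(BJ)/def2-SVP, B3LYP-D3(BJ)/6-31G(d)//B3LYP-D3(BJ)/def2-SVP raises the barrier, counted from the reactant at its lowest located minimum, by 3.4 kcal/mol, both in electronic energy in the gas phase. The step as a whole then has a reaction energy of -4.8 kcal/mol in electronic energy between the separate, relaxed molecules of the two sides at B3LYP-D3(BJ)/6-31G(d)//B3LYP-D3(BJ)/def2-SVP in the gas phase.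

And the next basis set in the series? Here, again on the same geometries, the hydrogen shift has a barrier of 28.0 kcal/mol in electronic energy above the reactant at its lowest located minimum at B3LYP-D3(BJ)/def2-TZVP//B3LYP-D3(BJ)/def2-SVP in the gas phase. As a difference, set against B3LYP-D3(BJ)/def2-SVP, B3LYP-D3(BJ)/def2-TZVP//B3LYP-D3(BJ)/def2-SVP raises the barrier, counted from the reactant at its lowest located minimum, by 2.2 kcal/mol, both in electronic energy in the gas phase. The accompanying value for the step is a reaction energy of -4.2 kcal/mol in electronic energy between the separate, relaxed molecules of the two sides at B3LYP-D3(BJ)/def2-TZVP//B3LYP-D3(BJ)/def2-SVP in the gas phase.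

One level remains, with another functional. It assigns the hydrogen shift a barrier of 27.4 kcal/mol in electronic energy above the reactant at its lowest located minimum at ωB97M-V/def2-TZVP//B3LYP-D3(BJ)/def2-SVP in the gas phase, together with a reaction energy of -3.5 kcal/mol in electronic energy between the separate, relaxed molecules of the two sides at ωB97M-V/def2-TZVP//B3LYP-D3(BJ)/def2-SVP in the gas phase. Against the level of the geometry, set against B3LYP-D3(BJ)/def2-SVP, ωB97M-V/def2-TZVP//B3LYP-D3(BJ)/def2-SVP raises the barrier, counted from the reactant at its lowest located minimum, by 1.6 kcal/mol, both in electronic energy in the gas phase.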